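As drawn, the reactant `C[C:9](/[CH:2]=[N:5]/c1ccoc1)=[N+:8]=[N-:7]` bears a methyl group and a diazo unit on C9, and C9 is joined to C2, a carbon with one hydrogen. C2 is double-bonded to N5, and N5 carries a furan ring, attached through a ring carbon separated from the ring oxygen by one further carbon. The product is `C[c:9]1[cH:2][n:5](-c2ccoc2)[n:7][n:8]1`. As drawn, from left to right, this step is a ring closure of an alpha-diazoimine to a 1,2,3-triazole. Within the diazo unit, N8 is bound to C9 and has the positive formal charge, while N7 stands at the terminus and has the negative one. The drawing requires one new bond: N5-N7 forms, joining the imine nitrogen to the diazo terminus. N5-C2 and C9-N8 drop to single bonds, and C2-C9 rises to a double bond. The closed ring has five atoms, C9, C2, N5, N7 and N8, and the product carries no formal charge. The structures are the gas-phase ones throughout, and a solvent model is laid on them in single-point calculations; the zero of every barrier is the minimum at the reactant end of the path; barriers are told in electronic energy, at B3LYP-D3(BJ)/def2-SVP. For this step the calculation gives a barrier of 7.2 kcal/mol in the gas phase and of 8.0 kcal/mol in a conductor-like polarizable continuum model of acetonitrile; that makes a shift of +0.8 kcal/mol. Among the steps counted for the class, 39 in all, the same change of medium shifts the barrier by +0.8 kcal/mol in the median, and by +0.7 kcal/mol to +1.0 kcal/mol in eight of ten; this step is one of the counted; it lies within that span. As for a further step of this class, its barrier in the gas phase plus 0.8 kcal/mol stands for the one in the conductor-like model of acetonitrile; the margin on that is 0.2 kcal/mol, the farthest that the span runs from its median; no error of a continuum model is in that margin, only the spread of the shift. Put to this step, the rule gives 7.2 kcal/mol plus 0.8 kcal/mol, or 8.0 kcal/mol: to the tenth the barrier computed in the conductor-like model of acetonitrile; had nothing been added, 0.8 kcal/mol would lie between the two.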